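`C[BH-:5](C)[N+:2](C1OCCO1)=[C:7](C)C>>C[B:5](C)[N:2](C1OCCO1)[CH:7](C)C`

`COC[N+:2]([BH-:5](C)C)=[C:7](C)C>>COC[N:2]([B:5](C)C)[CH:7](C)C`

The pair shown is made of two reactions of a single class: from left to right as drawn, a hydride shift from boron to carbon in the Lewis adduct of a borane and an imine each time.

One group separates the two structures: the substituent on N2. In the 1,3-dioxolan-2-yl member that substituent is a 1,3-dioxolan-2-yl ring, bonded to N2 through the carbon that stands between the ring's two oxygens; in the methoxymethyl member it is a methoxymethyl group, bonded to N2 through its methylene carbon. On the left-hand side of each reaction stands a molecule in which B5 holds H5 and a formal negative charge, while N2 holds a formal positive charge and a double bond to C7. On the right-hand side stands a neutral molecule with no formal charges: B5 is three-coordinate, and C7 holds the former H5. In both members the right-hand side has the H5-C7 bond, which the left-hand side lacks, and the B5-H5 bond is lost; in the same step C7-N2 drops to a single bond. The varied group stands directly on N2 on both sides of both reactions. N2 is an atom whose bonds change, and B5 and C7 are its neighbours.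

Lower means more negative or less positive, and a lower member is named only where the two differ by more than 1.0 kcal/mol; at neither level is a structure relaxed again: reactants and products stand as optimised at B3LYP-D3(BJ)/def2-SVP; the four reaction energies are electronic energies, computed for the gas phase; either member's reaction energy is a difference between the reactant and the product, each at its lowest located minimum: right-hand side less left-hand side. The 1,3-dioxolan-2-yl member's reaction energy at B3LYP-D3(BJ)/def2-SVP amounts to -35.5 kcal/mol, the methoxymethyl member's to -31.7 kcal/mol: the 1,3-dioxolan-2-yl member is lower in reaction energy by 3.8 kcal/mol. Taken at ωB97M-V/def2-TZVP, the reaction energy is -35.6 kcal/mol in the 1,3-dioxolan-2-yl member's case and -32.1 kcal/mol in the methoxymethyl member's: a difference of 3.5 kcal/mol, and the 1,3-dioxolan-2-yl member lies lower. The methoxymethyl member's reaction energy less the 1,3-dioxolan-2-yl member's equals the energy of an exchange on paper, in which the methoxymethyl member's reaction runs forwards and the 1,3-dioxolan-2-yl member's backwards. The step from B3LYP-D3(BJ)/def2-SVP to ωB97M-V/def2-TZVP changes the reaction energy of the 1,3-dioxolan-2-yl member by -0.1 kcal/mol and that of the methoxymethyl member by -0.4 kcal/mol: the difference goes from +3.8 kcal/mol to +3.5 kcal/mol, a change of 0.3 kcal/mol. Within the class (115 counted pairs from 80 reactions), a reaction energy shifts by 0.3 kcal/mol in the median, a difference by 0.3 kcal/mol (sizes only); eight in ten differences change by 0.6 kcal/mol at most; of 79 pairs with a lower member at B3LYP-D3(BJ)/def2-SVP, that member is still the lower at ωB97M-V/def2-TZVP in 74, the other one in none, and the call is too close in 5; this pair was itself counted. Given a further pair from this class, take the difference as it stands at B3LYP-D3(BJ)/def2-SVP and use that value at ωB97M-V/def2-TZVP: eight pairs out of ten stay within 0.6 kcal/mol; of the 79 ranked pairs the ranking survives in 74; for a single reaction energy the median shift, 0.3 kcal/mol, is not above the 0.3 kcal/mol by which a difference changes; the accuracy of either level is not what these counts test. Carried over unchanged, this pair's difference would be off by 0.3 kcal/mol, within the 0.6 kcal/mol allowed; the ranking is the same both times: the 1,3-dioxolan-2-yl member lies lower at B3LYP-D3(BJ)/def2-SVP and at ωB97M-V/def2-TZVP.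

How often such an estimate holds was counted on some computed cases of the class; for further cases it may hold less often.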